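`C=[N:7]/C=[CH:3]\[C:6](=C)C`

Two bonds to deal with. C6-N7 forms. C6-C3 breaks. That is the whole list, and I commit to it.

I read the reactant, `C=[N:7]/C=[CH:3]\[C:6](=C)C`. C6 is the carbon that carries a methyl group and a terminal methylene. It hangs on C3, one end of the inner carbon-carbon double bond. The other end of that double bond holds N7, and N7 is doubly bonded to its own methylene. One carbon stands between C3 and N7.

Now the product, `[H]/[C-:3]=C/[N+:7](=C)[C:6](=C)C`. The propenyl group on C6 is attached to nitrogen. N7 has three carbon neighbours and a formal positive charge. C3 keeps its hydrogen and its double bond, has nothing in place of C6, and is drawn with a formal negative charge. The step is a shift of one carbon group from carbon to nitrogen, and it turns a neutral molecule into one with separated formal charges.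

I need energies now, and a convention for them: the level is B3LYP-D3(BJ)/def2-SVP in the gas phase and the energies are given in electronic energy, unless something else is named; a barrier is counted from the minimum at the reactant end of the path. The saddle point and the minima on both sides were optimised there, and every other level is a single point on those geometries.

What is open? How high is the barrier for this shift? What does the dispersion term do to it? What does the other level do to it?

The shifts come before the barriers. I start with the same level stripped of its dispersion correction: at B3LYP-D3(BJ)/def2-SVP, in electronic energy, the D3(BJ) dispersion term moves the barrier, counted from the minimum at the reactant end of the path, by 0.1 kcal/mol, which counts as about the same. Then I turn to the remaining level: set against B3LYP-D3(BJ)/def2-SVP, ωB97M-V/def2-TZVP//B3LYP-D3(BJ)/def2-SVP moves the barrier, counted from the minimum at the reactant end of the path, by 0.2 kcal/mol, which counts as about the same, both in electronic energy in the gas phase.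

Now the barriers themselves, in that order of levels. In the calculation, with the saddle point and the minima on both sides kept as optimised at B3LYP-D3(BJ)/def2-SVP, the barrier in electronic energy above the minimum at the reactant end of the path in the gas phase comes to 82.7 kcal/mol at B3LYP-D3(BJ)/def2-SVP, 82.8 kcal/mol at B3LYP/def2-SVP and 82.9 kcal/mol at ωB97M-V/def2-TZVP.

Where does the product end lie? I take the reaction energies the same way. At the geometry's own level the charge-separated product comes with a reaction energy in electronic energy between the minima at the two ends of the path at B3LYP-D3(BJ)/def2-SVP in the gas phase that comes to 68.2 kcal/mol. Leaving the dispersion term out yields a reaction energy in electronic energy between the minima at the two ends of the path at B3LYP/def2-SVP//B3LYP-D3(BJ)/def2-SVP in the gas phase that comes to 68.5 kcal/mol. The last single point returns a reaction energy in electronic energy between the minima at the two ends of the path at ωB97M-V/def2-TZVP//B3LYP-D3(BJ)/def2-SVP in the gas phase that comes to 67.5 kcal/mol.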